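`F[C:1]1=[CH:9][CH2:2][N:3]=[N:8][C@H:6]1c1ccccc1>>F/[C:1]([CH:9]=[CH2:2])=[CH:6]/c1ccccc1.[N:3]#[N:8]`

`COC[C:1]1=[CH:9][CH2:2][N:3]=[N:8][C@@H:6]1c1ccccc1>>COC/[C:1]([CH:9]=[CH2:2])=[CH:6]/c1ccccc1.[N:3]#[N:8]`

Read from left to right, both reactions drawn here are of one class: each is a retro-Diels-Alder loss of dinitrogen from a 3,6-dihydropyridazine to a diene.

The fluoro member and the methoxymethyl member share the same ring: six atoms, four of them carbon and two of them adjacent nitrogen atoms. In that ring, N3 and N8 are joined by a double bond, and C1 and C9 by another. C2 is a methylene carbon between C9 and N3. C6 stands between N8 and C1 and carries a hydrogen atom and a phenyl ring. Two bonds break in each reaction, C2-N3 and C6-N8, and no bond forms between atoms that are apart in the reactant. C2-C9 rises to a double bond, C1-C6 rises to a double bond, and C9-C1 drops to a single bond. N3-N8 becomes the triple bond of dinitrogen. The one group that differs sits on C1: a fluorine atom in the fluoro member, and a methoxymethyl group, attached through its methylene carbon, in the methoxymethyl member. C1 keeps its bonds to C6 and C9, and C6 is an atom that loses a bond, to N8. Each reaction gives dinitrogen and an open-chain diene built on the chain C2, C9, C1, C6. This diene has a terminal methylene at C2, the varied group on the inner carbon C1, and the phenyl ring on C6 at the other end.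

The zero of both barriers is the reactant at its lowest located minimum; which barrier is the lower is said only for gaps over 1.0 kcal/mol; every barrier below is an electronic energy at B3LYP-D3(BJ)/def2-SVP; one set of geometries, from the gas phase, serves both media.

The fluoro member comes to a barrier of 8.2 kcal/mol in the gas phase, the methoxymethyl member to one of 9.2 kcal/mol, a gap of 1.0 kcal/mol: too close to call.

The barriers in a conductor-like polarizable continuum model of acetonitrile are 10.2 kcal/mol for the fluoro member and 11.7 kcal/mol for the methoxymethyl member, a gap of 1.5 kcal/mol with the fluoro member as the lower.

With the change of medium the fluoro member's barrier moves by +2.0 kcal/mol and the methoxymethyl member's by +2.5 kcal/mol; the gap, the methoxymethyl member's barrier less the fluoro member's, goes from +1.0 kcal/mol to +1.5 kcal/mol: a move of 0.5 kcal/mol.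

Across 315 counted pairs of 253 reactions in this class, a barrier's move has a median size of 1.9 kcal/mol, a gap's move one of 0.4 kcal/mol, and eight of ten gaps move by no more than 0.8 kcal/mol; taken over the 144 pairs whose gap is called in the gas phase: the same order in the conductor-like model of acetonitrile in 124, the other order in 1, too close to call in 19; this pair is one of those counted.

For a further pair of this class, carry the gap over from the gas phase to the conductor-like model of acetonitrile unchanged and allow 0.8 kcal/mol, which covers eight cases of ten; the barriers themselves move at least twice as far: 1.9 kcal/mol in the median against 0.4 kcal/mol; these numbers leave aside how near the continuum model comes to the truth.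

For this pair the gap's move is 0.5 kcal/mol: within the 0.8 kcal/mol that covers eight cases of ten; in the gas phase the two are too close to call; in the conductor-like model of acetonitrile the fluoro member has the lower barrier.

How often such an estimate holds was counted on some computed cases of the class; for further cases it may hold less often.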